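Start with the drawing: `C/[CH:2]=[CH:3]/[CH:4]=[CH:9]/Cl.FC[CH:5]=[O:6]>>C[C@H:2]1[CH:3]=[CH:4][C@@H:9](Cl)[C@@H:5](CF)[O:6]1`. The diene `C/[CH:2]=[CH:3]/[CH:4]=[CH:9]/Cl` has a methyl group on C2 and a chlorine on C9, and these two end carbons are the ones that take the new bonds. The partner is the aldehyde `[O:6]=[CH:5]CF`, which offers its carbonyl carbon C5 and its oxygen O6. Two bonds form, C9-C5 and C2-O6, and a ring of six atoms closes. C4-C3 rises to a double bond. C9-C4, C3-C2 and C5-O6 each drop to a single bond. The second reaction uses the same diene with the aldehyde `[O:6]=[CH:5]Cc1ccc(F)cc1`. The one change lies on the carbon attached to C5, one atom away from a reacting atom: a fluorine in the fluoro member, a 4-fluorophenyl ring in the 4-fluorophenyl member.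

The forecaster reasoned that a fluorine that close to the carbonyl would pull down its empty orbital and steady the charge developing at the forming ring. It reasoned that the fluorine on the aromatic ring would pass almost nothing on to the carbonyl. The flat ring might gain some contact with the diene, and that gain should offset only part of the pull of the nearby fluorine. The forecaster concluded that the fluoro member would have the lower barrier, and that the ring would shrink the gap without closing it.

Unless something else is named, an energy here is an electronic energy at ωB97M-V/def2-TZVP on geometries from B3LYP-D3(BJ)/def2-SVP in the gas phase and a barrier is counted from the separated molecules. On the direction of the effect, the blind forecast that the fluoro member would have the lower barrier does not hold: the barrier in electronic energy above the separated molecules at ωB97M-V/def2-TZVP//B3LYP-D3(BJ)/def2-SVP in the gas phase for the 4-fluorophenyl member, 19.8 kcal/mol, is lower than that for the fluoro member, 21.5 kcal/mol. The blind forecast of 2.0 kcal/mol for the gap by which the fluoro member would lie below the other, both barriers taken in electronic energy above the separated molecules at ωB97M-V/def2-TZVP//B3LYP-D3(BJ)/def2-SVP in the gas phase, came out 3.7 kcal/mol too large. Going from the fluorine to the ring on that carbon, the barrier in electronic energy above the separated molecules at ωB97M-V/def2-TZVP//B3LYP-D3(BJ)/def2-SVP in the gas phase of the 4-fluorophenyl member lies 1.7 kcal/mol below that of the fluoro member.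

Now the transition states. The change stands next to C5. The bond to ask about there is C9-C5, and then C2-O6 at the oxygen end. The bond orders are of Wiberg's kind, in the IAO basis, at B3LYP-D3(BJ)/def2-SVP. Bond by bond, the two members are about the same in the C9-C5 distance, the C2-O6 distance, the share of its change in bond order that C9-C5 has made and the share of its change in bond order that C2-O6 has made, all at the transition state. As for where on the path the saddle point sits, the transition state is central in both members. At the end of the step, with the ring closed, the reaction energy in electronic energy between the separate, relaxed molecules of the two sides at ωB97M-V/def2-TZVP//B3LYP-D3(BJ)/def2-SVP in the gas phase for the fluoro member, -30.9 kcal/mol, and that for the 4-fluorophenyl member, -30.4 kcal/mol, are about the same. One more look at the pair: the barrier in electronic energy above the separated molecules at B3LYP-D3(BJ)/def2-SVP in the gas phase for the fluoro member, 15.9 kcal/mol, is higher than that for the 4-fluorophenyl member, 12.8 kcal/mol.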